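`[CH2:2]=[S+:4][O-:5].COC(=O)[CH:7]=[CH2:6]`

In the step as drawn, the methoxycarbonyl group sits on C7 of the alkene, and C6, at the other end of the double bond, is an unsubstituted methylene carbon: `[CH2:2]=[S+:4][O-:5].COC(=O)[CH:7]=[CH2:6]>>COC(=O)[C@H:7]1[CH2:2][S:4][O:5][CH2:6]1`. The step drawn here, read from left to right, is a 1,3-dipolar cycloaddition of a sulfine (a thiocarbonyl oxide) to an alkene. The sulfine, `[CH2:2]=[S+:4][O-:5]`, is a three-atom chain: its methylene carbon C2 is double-bonded to S4, which carries a formal positive charge, and O5 on S4 carries a formal negative charge. The alkene, `[CH2:6]=[CH:7]C(=O)OC`, is the methyl ester of acrylic acid. The product, `COC(=O)[C@@H:7]1[CH2:6][O:5][S:4][CH2:2]1`, is one neutral molecule with a saturated five-membered ring of three carbons, one sulfur and one oxygen, the sulfur and oxygen being adjacent. Two bonds are new on the product side: C2-C7 forms between the methylene end of the sulfine and the ester-bearing carbon, and O5-C6 forms between the oxygen of the sulfine and the methylene end of the alkene. C2-S4 drops to a single bond, C7-C6 drops to a single bond, and the formal charges on S4 and O5 are gone. C7, which bears the ester group, is a stereocentre in the product as drawn. A reaction energy here is the product side's energy less the reactant side's, taken between the separate, relaxed molecules of the two sides; throughout this class two molecules become one; everything here is at B3LYP-D3(BJ)/def2-SVP in the gas phase, the geometries and harmonic frequencies too; free energies are for ideal gases at 298.15 K, each species at 1 atm. The correction of this step is +17.8 kcal/mol: its reaction energy is -44.0 kcal/mol in electronic energy and -26.2 kcal/mol in free energy. By itself the entropy term is +13.8 kcal/mol: of two molecules' translation and rotation only one molecule's is left in the product; zero-point energy and thermal enthalpy make up the other +4.0 kcal/mol of the correction. Over 22,021 computed steps of every class in which two molecules become one (up to 28 non-hydrogen atoms), the correction has a median of +18.1 kcal/mol, and four in five lie between +16.1 kcal/mol and +19.7 kcal/mol; for a step whose class is not counted, that gives: electronic reaction energy plus 18.1 kcal/mol, margin 2.0 kcal/mol. That margin comes from the classes counted, most of them cycloadditions, and does not hold for every class: many steps that join two molecules add only about 15 kcal/mol. Within the class, over 512 counted steps, the correction has its median at +18.6 kcal/mol; +17.7 kcal/mol to +19.7 kcal/mol holds four of five; this step lies inside that range. The reaction energy in free energy of a further step of this class is estimated by its electronic reaction energy plus 18.6 kcal/mol, the margin being 1.1 kcal/mol (how far that range reaches from its median); neither margin says how accurate a reaction energy is at this level: each measures the spread of the correction. On this step, by the count of molecules alone, -44.0 kcal/mol plus 18.1 kcal/mol gives -25.9 kcal/mol, 0.3 kcal/mol from the computed -26.2 kcal/mol: inside the count's margin of 2.0 kcal/mol. The class's rule on this step: -44.0 kcal/mol plus 18.6 kcal/mol gives -25.4 kcal/mol, 0.8 kcal/mol from the computed -26.2 kcal/mol, inside the class's margin of 1.1 kcal/mol; the nearer estimate is the coarser one. A basis as small as def2-SVP describes oxidised sulfur poorly. On the same geometries the more reliable ωB97M-V/def2-TZVP gives this step an electronic reaction energy of -34.6 kcal/mol.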